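`O=[c:4]1[o:5][n:6][c:9](-[c:8]2ccc(-c3ccccc3)s2)[o:2]1`

The ring carbon C9 of `O=[c:4]1[o:5][n:6][c:9](-[c:8]2ccc(-c3ccccc3)s2)[o:2]1` carries a thiophene ring, attached through C8, a thiophene carbon bonded directly to the sulfur atom. The other carbon bonded to that sulfur bears a phenyl group. Besides C8, C9 has two neighbours in its own five-membered ring: O2, through a single bond, and N6, through a formal double bond. N6 carries no substituent and is bonded on its other side to O5. The ring is completed by C4, which is bonded to both O2 and O5 and also holds an exocyclic carbonyl oxygen. The ring therefore contains two carbons, two oxygens and one nitrogen. The reaction as drawn is `O=[c:4]1[o:5][n:6][c:9](-[c:8]2ccc(-c3ccccc3)s2)[o:2]1>>O=[C:4]=[O:5].c1ccc(-c2cc[c:8]([N:6]=[C:9]=[O:2])s2)cc1`. The step drawn here, read from left to right, is a loss of carbon dioxide from a dioxazolone to an isocyanate (the Lossen type). Three bonds break and one forms. The ring bonds N6-O5 and C4-O2 break, and so does C8-C9, the bond joining the two rings. The new bond is C8-N6, which gives the thiophene carbon C8 a nitrogen neighbour in place of its former carbon neighbour. C9-O2 rises to a double bond, and O5-C4 rises to a double bond. The five-membered ring is gone, and two molecules stand in its place. C4 now bears two doubly bonded oxygens in `O=C=O`, while N6 bears the thiophene ring and a double bond to C9 in `O=C=Nc1ccc(-c2ccccc2)s1`. The sulfur atom, the phenyl group and the remaining thiophene carbons belong to no bond on the list of changes. Geometries from B3LYP-D3(BJ)/def2-SVP; on them electronic energies in the gas phase, barriers from the reactant at its lowest located minimum. This step's barrier is 48.8 kcal/mol at M06-2X/def2-TZVP and 44.1 kcal/mol at ωB97M-V/def2-TZVP: it moves by -4.7 kcal/mol. Of its class 132 steps are computed alike: for them that move has a median of -4.2 kcal/mol, and eight of ten lie between -4.8 kcal/mol and -3.6 kcal/mol: this step lies inside that span. For a next step of this class computed alike: add the class's median to the barrier at M06-2X/def2-TZVP and allow for 0.6 kcal/mol: so near the sum came to the barrier at ωB97M-V/def2-TZVP in eight of ten or more of these steps. For this step the sum is 44.6 kcal/mol and the barrier at ωB97M-V/def2-TZVP 44.1 kcal/mol: 0.5 kcal/mol apart, within the allowance.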